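The ring of `C[C:5]1=[C:9](F)[C:8](=[O:7])[C:4](=[O:6])[O:3]1` has five atoms: O3, C4, C8, C9 and C5. C4 carries the exocyclic oxygen O6 and sits between the ring oxygen O3 and C8, which carries O7. The fluorine stands on C9 and the methyl group on C5. The reaction as drawn is `C[C:5]1=[C:9](F)[C:8](=[O:7])[C:4](=[O:6])[O:3]1>>C[C:5]([C:9](F)=[C:8]=[O:7])=[O:3].[C-:4]#[O+:6]`. The step drawn here, read from left to right, is a loss of carbon monoxide from a furan-2,3-dione to an alpha-oxoketene. O3-C4 and C4-C8 break, so C4 leaves with O6 as carbon monoxide. O3-C5 rises to a double bond, C8-C9 rises to a double bond, C4-O6 rises to a triple bond, and C9-C5 drops to a single bond.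

From the structures one would expect the two adjacent carbonyl groups to be an unfavorable arrangement. The forecaster reasoned that the ring should therefore lose carbon monoxide on moderate heating, and it inferred its barrier from that. For the overall energy the forecaster argued that the triple bond of carbon monoxide and the conjugated ketene should pay back part of the cost, but it thought that relief from the adjacent carbonyl groups would fall short of making up for two lost sigma bonds. It concluded that the electronic reaction energy should be uphill.

The height of the saddle point can be quoted in several ways, and a convention comes first. Barriers are counted from the reactant at its lowest located minimum; unless something else is named they are given in electronic energy, in the gas phase, at ωB97M-V/def2-TZVP//B3LYP-D3(BJ)/def2-SVP. The calculation finds a barrier in electronic energy above the reactant at its lowest located minimum at ωB97M-V/def2-TZVP//B3LYP-D3(BJ)/def2-SVP in the gas phase that comes to 30.7 kcal/mol. The blind forecast of 32.0 kcal/mol for the barrier in electronic energy above the reactant at its lowest located minimum at ωB97M-V/def2-TZVP//B3LYP-D3(BJ)/def2-SVP in the gas phase lies 1.3 kcal/mol over the calculated value and counts as a hit.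

Zero-point energy is the first correction, and with it the step shows a barrier in electronic energy with zero-point energy above the reactant at its lowest located minimum at ωB97M-V/def2-TZVP//B3LYP-D3(BJ)/def2-SVP in the gas phase that comes to 27.6 kcal/mol. The next kind of energy brings a barrier in enthalpy above the reactant at its lowest located minimum at ωB97M-V/def2-TZVP//B3LYP-D3(BJ)/def2-SVP in the gas phase that comes to 28.5 kcal/mol. Free energy then appears as a barrier in free energy (harmonic, 1 atm) above the reactant at its lowest located minimum at ωB97M-V/def2-TZVP//B3LYP-D3(BJ)/def2-SVP in the gas phase that comes to 26.2 kcal/mol. The treatment of the low modes gives a barrier in free energy (low modes after Grimme, 1 atm) above the reactant at its lowest located minimum at ωB97M-V/def2-TZVP//B3LYP-D3(BJ)/def2-SVP in the gas phase that comes to 26.6 kcal/mol. The standard state fixes the reference at which each species is counted, and for a dissolved species that reference is a concentration rather than a pressure. With that reference the harmonic treatment has a barrier in free energy (harmonic, 1 M) above the reactant at its lowest located minimum at ωB97M-V/def2-TZVP//B3LYP-D3(BJ)/def2-SVP in the gas phase that comes to 26.2 kcal/mol. The low-mode treatment has a barrier in free energy (low modes after Grimme, 1 M) above the reactant at its lowest located minimum at ωB97M-V/def2-TZVP//B3LYP-D3(BJ)/def2-SVP in the gas phase that comes to 26.6 kcal/mol.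

The path also has a starting point of its own, and from there the calculation reports a barrier in electronic energy above the minimum at the reactant end of the path at ωB97M-V/def2-TZVP//B3LYP-D3(BJ)/def2-SVP in the gas phase that comes to 30.7 kcal/mol.

The step leads to `CC(=O)C(F)=C=O` and `[C-]#[O+]`. The path has a reaction energy in electronic energy between the minima at the two ends of the path at B3LYP-D3(BJ)/def2-SVP in the gas phase that comes to 25.5 kcal/mol. It also has a reaction energy in electronic energy between the minima at the two ends of the path at ωB97M-V/def2-TZVP//B3LYP-D3(BJ)/def2-SVP in the gas phase that comes to 19.7 kcal/mol. The step shows a reaction energy in electronic energy between the separate, relaxed molecules of the two sides at ωB97M-V/def2-TZVP//B3LYP-D3(BJ)/def2-SVP in the gas phase that comes to 21.6 kcal/mol. The blind forecast of 8.0 kcal/mol for the reaction energy in electronic energy between the separate, relaxed molecules of the two sides at ωB97M-V/def2-TZVP//B3LYP-D3(BJ)/def2-SVP in the gas phase lies 13.6 kcal/mol under the calculated value.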